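Which bonds have to be made and broken in `CC(=O)OC[C:5]1=[CH:3][CH2:12][CH2:11][CH:9]=[C:8]1C.Cl[C:2]#[CH:6]>>CC(=O)OC[c:5]1[cH:3][cH:12][cH:11][cH:9][c:8]1C.Cl[CH:2]=[CH2:6]`, and how high is the barrier of this step?

Two bonds have to be made, H12-C6 and H11-C2, and two have to be broken, H12-C12 and C11-H11. As drawn, from left to right, this step is a transfer of two hydrogens from a cyclohexadiene to an alkyne, drawn as one step.

The cyclohexadiene is a six-membered carbon ring in which C5-C3 and C9-C8 are drawn as double bonds, joined through the single bond C8-C5. On the opposite side of the ring, C12 and C11 are neighbouring methylene carbons linked by a single bond; C12 is also tied to C3, and C11 to C9. Each methylene carbon carries two hydrogens, and one of each pair is transferred: H12 on C12 and H11 on C11. C5 carries an acetoxymethyl group, C8 a methyl group, and C3 and C9 one hydrogen each.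

The alkyne is chloroethyne: C2 bears the chlorine, C6 bears one hydrogen, and C6-C2 is a triple bond. H12 ends on C6 and the former H11 on C2, and C6-C2 drops to a double bond. The new alkene is chloroethene, with chlorine and the former H11 on C2, and H12 beside the original hydrogen on C6.

The new ring is a benzene ring, in which C12 and C11 each bear one hydrogen. C12-C11, C12-C3, C11-C9 and C8-C5 gain double-bond character, while C9-C8 and C5-C3 lose their drawn double character.

B3LYP-D3(BJ)/def2-SVP for energies, geometries and harmonic frequencies alike, ideal gases at 298.15 K and 1 atm each; in this class two molecules meet at the saddle point, and barriers count from the separated molecules. From electronic to Gibbs free energy a barrier adds three changes: zero-point energy, thermal enthalpy, and entropy times minus the temperature. This step's barrier: 21.7 kcal/mol in electronic energy, 29.3 kcal/mol in free energy; the correction is +7.6 kcal/mol. The entropy term alone comes to +11.0 kcal/mol: at the saddle point two molecules move as one unit, and free motion has turned into vibration. With 46 of the class's steps counted the median correction is +7.6 kcal/mol; four in five range from +7.1 kcal/mol to +9.1 kcal/mol; the step told here lies inside that range. An estimate for a further step of the class: its electronic barrier and 7.6 kcal/mol on top, give or take 1.5 kcal/mol; at least four counted steps in five bear that out. Here: 29.3 kcal/mol by the sum, 29.3 kcal/mol by the calculation: 0.0 kcal/mol apart, inside the margin. With the geometries unchanged, a better level, ωB97M-V/def2-TZVP, gives this step an electronic barrier of 32.5 kcal/mol.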